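I start from the drawing: `C[C:7]#[N+:3][CH2-:6].c1ccc([C:8]#[CH:5])nc1>>C[C:7]1=[N:3][CH2:6][CH:5]=[C:8]1c1ccccn1`. C7 carries a methyl group and sits on N3. N3 bears the formal positive charge. C6 is a methylene end with the formal negative charge. In the other partner, C8 carries a pyridine ring, and C5 is the terminal carbon with its hydrogen. Two bonds form: C7-C8 and C6-C5. C8-C5 and C7-N3 are each drawn triple on the left and double on the right. The product holds a five-membered ring.

As drawn, from left to right, this step is a 1,3-dipolar cycloaddition of a nitrile ylide to an alkyne.

Now my questions. How high is the barrier of this step? Does that height stay put from one kind of energy to the next? From which zero do I count it? I take them in turn.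

I fix the setting, unless another is named: electronic energy, ωB97M-V/def2-TZVP//B3LYP-D3(BJ)/def2-SVP, the gas phase, with a barrier measured from the separated molecules. I begin with the bare electronic energy, and the saddle point has a 4.8 kcal/mol barrier above the separated molecules, in electronic energy at ωB97M-V/def2-TZVP//B3LYP-D3(BJ)/def2-SVP in the gas phase.

Next term. Zero-point energy is the vibrational energy that a molecule keeps even in its lowest state. Including it, the saddle point has a 5.5 kcal/mol barrier above the separated molecules, in electronic energy with zero-point energy at ωB97M-V/def2-TZVP//B3LYP-D3(BJ)/def2-SVP in the gas phase. Enthalpy is next, and I get a 5.3 kcal/mol barrier above the separated molecules, in enthalpy at ωB97M-V/def2-TZVP//B3LYP-D3(BJ)/def2-SVP in the gas phase. Free energy comes now, and the calculation gives a 16.9 kcal/mol barrier above the separated molecules, in free energy (harmonic, 1 atm) at ωB97M-V/def2-TZVP//B3LYP-D3(BJ)/def2-SVP in the gas phase. The barrier, counted from the separated molecules, rises by 12.1 kcal/mol when free energy (harmonic, 1 atm) takes the place of electronic energy at B3LYP-D3(BJ)/def2-SVP in the gas phase.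

Now the low modes. Their treatment brings a 17.9 kcal/mol barrier above the separated molecules, in free energy (low modes after Grimme, 1 atm) at ωB97M-V/def2-TZVP//B3LYP-D3(BJ)/def2-SVP in the gas phase. Now the standard state. For the harmonic treatment I have a 15.0 kcal/mol barrier above the separated molecules, in free energy (harmonic, 1 M) at ωB97M-V/def2-TZVP//B3LYP-D3(BJ)/def2-SVP in the gas phase. For the low modes I have a 16.0 kcal/mol barrier above the separated molecules, in free energy (low modes after Grimme, 1 M) at ωB97M-V/def2-TZVP//B3LYP-D3(BJ)/def2-SVP in the gas phase.

On to the zero. So far I have counted from the separated molecules. The count has a second start. Counted from the complex of the two partners the barrier in electronic energy at B3LYP-D3(BJ)/def2-SVP in the gas phase is 6.4 kcal/mol higher than counted from the separated molecules. Keep basis-set superposition in mind: with a double-zeta basis, partners that sit close use each other's basis functions, so the complex and the saddle point both come out a few kcal/mol too low relative to the separated molecules. What does the complex as zero do to each kind of energy? I take it as my start and go through three kinds. Electronic energy gives a 9.4 kcal/mol barrier above the complex of the two partners, in electronic energy at ωB97M-V/def2-TZVP//B3LYP-D3(BJ)/def2-SVP in the gas phase. Enthalpy gives an 8.6 kcal/mol barrier above the complex of the two partners, in enthalpy at ωB97M-V/def2-TZVP//B3LYP-D3(BJ)/def2-SVP in the gas phase. Free energy gives an 11.7 kcal/mol barrier above the complex of the two partners, in free energy (harmonic, 1 atm) at ωB97M-V/def2-TZVP//B3LYP-D3(BJ)/def2-SVP in the gas phase.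

Where does the step lead? The step ends at a -89.7 kcal/mol reaction energy between the minima at the two ends of the path, in electronic energy at B3LYP-D3(BJ)/def2-SVP in the gas phase. The path shows a -94.5 kcal/mol reaction energy between the minima at the two ends of the path, in electronic energy at ωB97M-V/def2-TZVP//B3LYP-D3(BJ)/def2-SVP in the gas phase.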